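The question is how high the barrier of the step `O=[N+]([O-])/[CH:4]=[CH:2]/[CH:9]=[CH2:5].C/[N:7]=[CH:6]/C1OCCO1>>C[N:7]1[CH2:5][CH:9]=[CH:2][C@@H:4]([N+](=O)[O-])[C@@H:6]1C1OCCO1` is, and which number that word stands for.

The nitro group sits on C4, at one end of the diene chain, and C5 at the other end is a bare methylene. In the second molecule C6 carries the dioxolane ring and N7 carries the methyl group. C4-C6 forms, C5-N7 forms, and a ring of six atoms closes. C2-C9 rises to a double bond. C4-C2 drops to a single bond, C9-C5 drops to a single bond, and C6-N7 drops to a single bond. The transition state is exo, with the reacting atoms in a ring of six atoms.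

As drawn, from left to right, this step is a hetero-Diels-Alder reaction of a diene with a heterodienophile.

From these structures the forecaster reasoned that the nitro group would leave the diene poor in electrons. It reasoned that the imine would be no electron-rich partner either. Neither pairing of electron demand would be well set up, and the barrier should exceed that of a diene with matching groups. The forecaster assumed that the gas phase would offer no solvent stabilisation of charge buildup. Two pi bonds traded for two sigma bonds should make the step strongly downhill. The forecaster expected the lost conjugation of the nitro group to offset part of that gain. A carbon-nitrogen single bond made from a double bond should also pay somewhat less than the all-carbon analogue.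

To put a number on the climb, a convention is needed: here the level is ωB97M-V/def2-TZVP//B3LYP-D3(BJ)/def2-SVP in the gas phase, energies are told in electronic energy and a barrier is measured from the separated molecules, save where something else is named. The calculation finds a 16.2 kcal/mol barrier in electronic energy above the separated molecules at ωB97M-V/def2-TZVP//B3LYP-D3(BJ)/def2-SVP in the gas phase. The blind forecast of 27.0 kcal/mol for the barrier in electronic energy above the separated molecules at ωB97M-V/def2-TZVP//B3LYP-D3(BJ)/def2-SVP in the gas phase came out 10.8 kcal/mol too high.

The same saddle point can be quoted in other kinds of energy. Zero-point energy is the first correction, and the step then has an 18.9 kcal/mol barrier in electronic energy with zero-point energy above the separated molecules at ωB97M-V/def2-TZVP//B3LYP-D3(BJ)/def2-SVP in the gas phase. The enthalpy of activation is the enthalpy difference between the saddle point and the starting molecules, which includes zero-point energy, thermal energy and the pressure-volume term. The next entry is a 17.9 kcal/mol barrier in enthalpy above the separated molecules at ωB97M-V/def2-TZVP//B3LYP-D3(BJ)/def2-SVP in the gas phase. Free energy brings a 33.4 kcal/mol barrier in free energy (harmonic, 1 atm) above the separated molecules at ωB97M-V/def2-TZVP//B3LYP-D3(BJ)/def2-SVP in the gas phase. Another treatment of the low modes gives a 33.7 kcal/mol barrier in free energy (low modes after Grimme, 1 atm) above the separated molecules at ωB97M-V/def2-TZVP//B3LYP-D3(BJ)/def2-SVP in the gas phase. The other standard state gives a 31.5 kcal/mol barrier in free energy (harmonic, 1 M) above the separated molecules at ωB97M-V/def2-TZVP//B3LYP-D3(BJ)/def2-SVP in the gas phase. With both choices made, the step has a 31.8 kcal/mol barrier in free energy (low modes after Grimme, 1 M) above the separated molecules at ωB97M-V/def2-TZVP//B3LYP-D3(BJ)/def2-SVP in the gas phase.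

The level of theory is the remaining variable. Level after level on the same structures (the saddle point and the minima on both sides, from B3LYP-D3(BJ)/def2-SVP), the barrier in electronic energy above the separated molecules in the gas phase reads 7.0 kcal/mol at B3LYP-D3(BJ)/def2-SVP, 10.1 kcal/mol at M06-2X/6-31G(d), 11.6 kcal/mol at PBE0-D3(BJ)/def2-TZVP, 10.6 kcal/mol at ωB97X-D/def2-SVP and 16.2 kcal/mol at ωB97M-V/def2-TZVP. Against the geometry's own level, in electronic energy in the gas phase, the change from B3LYP-D3(BJ)/def2-SVP to M06-2X/6-31G(d)//B3LYP-D3(BJ)/def2-SVP raises the barrier, counted from the separated molecules, by 3.1 kcal/mol. Likewise, in electronic energy in the gas phase, the change from B3LYP-D3(BJ)/def2-SVP to ωB97X-D/def2-SVP//B3LYP-D3(BJ)/def2-SVP raises the barrier, counted from the separated molecules, by 3.6 kcal/mol. Beside these stands the third comparison: in electronic energy in the gas phase, the change from B3LYP-D3(BJ)/def2-SVP to PBE0-D3(BJ)/def2-TZVP//B3LYP-D3(BJ)/def2-SVP raises the barrier, counted from the separated molecules, by 4.6 kcal/mol.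

The step leads on to the product. The path ends with a -29.2 kcal/mol reaction energy in electronic energy between the minima at the two ends of the path at ωB97M-V/def2-TZVP//B3LYP-D3(BJ)/def2-SVP in the gas phase. The geometry's own level has a -26.5 kcal/mol reaction energy in electronic energy between the minima at the two ends of the path at B3LYP-D3(BJ)/def2-SVP in the gas phase. The two sides show a -37.2 kcal/mol reaction energy in electronic energy between the separate, relaxed molecules of the two sides at ωB97M-V/def2-TZVP//B3LYP-D3(BJ)/def2-SVP in the gas phase. The blind forecast of -30.0 kcal/mol for the reaction energy in electronic energy between the separate, relaxed molecules of the two sides at ωB97M-V/def2-TZVP//B3LYP-D3(BJ)/def2-SVP in the gas phase came out 7.2 kcal/mol too high.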